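In `C[C:10](=[O:8])[CH:6]=[C:4]=[O:1].C/[N:5]=[CH:7]/c1ccc(Cl)cc1>>C[C:10]1=[CH:6][C:4](=[O:1])[N:5](C)[C@@H:7](c2ccc(Cl)cc2)[O:8]1`, an acetyl group sits on C6 next to the ketene carbon C4, with C10 as its carbonyl carbon and O8 as its oxygen; a methyl group sits on N5, and a para-chlorophenyl group and a hydrogen sit on C7. As drawn, from left to right, this step is a [4+2] cycloaddition of an alpha-oxoketene with an imine to a 2,3-dihydro-1,3-oxazin-4-one. The left side holds two separate molecules. One is a ketene, with cumulated double bonds that join C6, C4 and O1. The other is an imine, with its double bond between C7 and N5. The right side holds one molecule, with a six-membered ring that contains one oxygen and one nitrogen. Two bonds are new on the product side. O8-C7 joins the acetyl oxygen to the imine carbon, and C4-N5 joins the ketene carbon to the imine nitrogen. Three double bonds of the left side are gone: C7-N5 drops to a single bond, O8-C10 drops to a single bond, and C6-C4 drops to a single bond. C10-C6 rises to a double bond inside the ring. O8 has changed from a carbonyl oxygen to a ring oxygen bonded to C10 and C7. N5 has changed from an imine nitrogen to the nitrogen of a cyclic amide whose carbonyl carbon is C4. C7 is a stereocentre in the product, drawn as one enantiomer. The level is B3LYP-D3(BJ)/def2-SVP in the gas phase, for geometries and harmonic frequencies too; the class is one in which two molecules become one; for both reaction energies the reactant side's energy is taken off the product side's: a difference between the separate, relaxed molecules of the two sides; each species counts as an ideal gas at 1 atm, 298.15 K. A correction of +19.5 kcal/mol leads from this step's reaction energy of -37.9 kcal/mol in electronic energy to -18.4 kcal/mol in free energy. +15.4 kcal/mol is the entropy term by itself: two freely moving molecules have become one, which trades translation and rotation for vibration; beside the entropy term stands +4.1 kcal/mol of zero-point energy and thermal enthalpy. Over all 22,021 computed steps in which two molecules become one, whatever their class, none larger than 28 non-hydrogen atoms, the corrections centre on a median of +18.1 kcal/mol, with four in five between +16.1 kcal/mol and +19.7 kcal/mol; where no class is known, add 18.1 kcal/mol to the electronic reaction energy and keep a margin of 2.0 kcal/mol. The margin is too narrow for some kinds of joining, though, whose correction is only about 15 kcal/mol. Narrowed to this class (40 counted steps) the median correction is +20.2 kcal/mol and four in five fall between +19.5 kcal/mol and +21.1 kcal/mol; this step's own correction lies at the lower end of that range. The reaction energy in free energy of a further step of this class is estimated by its electronic reaction energy plus 20.2 kcal/mol, the margin being 0.9 kcal/mol, that range's farthest reach from its median; neither margin says how accurate a reaction energy is at this level: each measures the spread of the correction. On this step the coarser rule gives -19.8 kcal/mol against -18.4 kcal/mol computed: 1.4 kcal/mol apart, inside the coarser rule's margin of 2.0 kcal/mol. The class's rule, worked likewise: -37.9 kcal/mol plus 20.2 kcal/mol gives -17.7 kcal/mol, 0.7 kcal/mol from the computed -18.4 kcal/mol, inside the class's margin of 0.9 kcal/mol; of the two the class's rule lands nearer.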